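`CO[C@H:9]1[CH:5]=[C:8](C2CC2)[C:1]1=O>>CO/[CH:9]=[CH:5]\[C:8](C1CC1)=[C:1]=O`

`CO[C@H:9]1[CH:5]=[C:8](C=O)[C:1]1=O>>CO/[CH:9]=[CH:5]\[C:8](C=O)=[C:1]=O`

The two reactions shown share their class: either one, taken from left to right as drawn, is an electrocyclic ring opening of a cyclobutenone to a vinylketene.

The cyclopropyl member and the formyl member share a four-membered ring on the left-hand side. Its atoms run C1, C8, C5, C9 and back to C1. In each reactant C1 is the carbonyl carbon, C5 and C8 carry the ring's double bond, and C9 is a stereocentre bearing a methoxy group and one hydrogen. On the right-hand side of each reaction stands an open chain of the same four carbons in the order C9, C5, C8, C1, and the ring is gone. The C1-C9 bond breaks. C1-C8 rises to a double bond, C5-C9 rises to a double bond, and C8-C5 drops to a single bond. On the right-hand side C1 has a double bond to C8 and a double bond to its oxygen, the ketene unit of the product, and C9 is no stereocentre. The one group that is changed sits on C8: a cyclopropyl group in the cyclopropyl member, a formyl group in the formyl member. C8 is itself an atom whose bonds change: on both sides the group stands directly on it, next to C1 and C5.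

Two reaction energies within 1.0 kcal/mol of each other are too close to call; otherwise the more negative one is named as the lower; gas phase and electronic energy are common to the four reaction energies; at neither level is a structure relaxed again: reactants and products stand as optimised at B3LYP-D3(BJ)/def2-SVP; both reaction energies are defined alike: the difference between the reactant and the product, each at its lowest located minimum, with the left-hand side subtracted. At B3LYP/def2-SVP the cyclopropyl member shows a reaction energy of -4.7 kcal/mol, the formyl member one of -19.5 kcal/mol: the formyl member is lower in reaction energy by 14.8 kcal/mol. The reaction energies at B3LYP-D3(BJ)/def2-SVP are -5.2 kcal/mol (the cyclopropyl member) and -19.8 kcal/mol (the formyl member): the formyl member is lower in reaction energy by 14.6 kcal/mol. The difference, the formyl member's reaction energy less the cyclopropyl member's, is itself a reaction energy: that of a formal exchange, the formyl member's reaction run forwards and the cyclopropyl member's run backwards. From B3LYP/def2-SVP to B3LYP-D3(BJ)/def2-SVP, -0.5 kcal/mol is the shift of the cyclopropyl member's reaction energy and -0.3 kcal/mol that of the formyl member's; that takes the difference from -14.8 kcal/mol to -14.6 kcal/mol: a change of 0.2 kcal/mol. For 350 counted pairs from 307 reactions of the class, one reaction energy shifts by 0.6 kcal/mol and a pair's difference by 0.4 kcal/mol (median sizes); in eight pairs out of ten the difference changes by 0.8 kcal/mol at most; for the 253 pairs that can be ranked at B3LYP/def2-SVP, the ranking at B3LYP-D3(BJ)/def2-SVP is the same in 238, reversed in none and too close to call in 15; this pair is one of the pairs counted for the class. Given a further pair from this class, the difference at B3LYP/def2-SVP is kept as the estimate at B3LYP-D3(BJ)/def2-SVP, with 0.8 kcal/mol either way covering eight cases out of ten; of the 253 ranked pairs the ranking survives in 238; single reaction energies are shifted more, but less than twice as much: 0.6 kcal/mol against 0.4 kcal/mol in the median; agreement between the two settings is counted; the accuracy of either level is a separate matter. This pair's own difference changes by 0.2 kcal/mol between the two settings, within the rule's 0.8 kcal/mol; the formyl member stays the lower member, at B3LYP/def2-SVP and at B3LYP-D3(BJ)/def2-SVP.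

How often such an estimate holds was counted on some computed cases of the class; for further cases it may hold less often.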